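What has to change in `C1CC([C:1]([S:8][CH2:6][CH:2]=[CH2:4])=[CH2:7])C1>>C1CC([C:1](=[S:8])[CH2:7][CH2:4][CH:2]=[CH2:6])C1`, and how high is the barrier to it?

Begin with the bonds that have to be made and broken. C7-C4 forms and S8-C6 breaks: one new carbon-carbon single bond, and one carbon-sulfur single bond lost.

Now read the reactant along its chain to see where those atoms stand. C7 is a methylene end, double-bonded to C1. C1 carries the cyclobutane ring and is joined to S8. S8 is joined in turn to C6, a methylene group, and C6 to C2, which is double-bonded to C4, the other methylene end. That makes a chain of six atoms, C7, C1, S8, C6, C2 and C4, with a double bond at each end. The new bond joins the two ends of the chain, and the bond that is lost is its middle one.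

The other bonds of the chain have to adjust. C1-S8 rises to a double bond and C7-C1 drops to a single bond, which turns the sulfide into a thioketone. C6-C2 rises to a double bond and C2-C4 drops to a single bond, which shifts the alkene along the allyl unit. The tally is even: two double bonds in the reactant, two in the product, and one single bond traded for another.

In the product, C1 keeps the cyclobutane ring, holds S8 by a double bond and holds C7, now a methylene group linked to C4. C4 is joined to C2, and C2 to C6, the methylene end of the new alkene. The allyl unit is attached through C6 in the reactant and through C4 in the product. The cyclobutane ring keeps its four carbons, and none of its bonds changes. At the saddle point the reacting atoms form a ring of six atoms, and the calculation finds it a chair.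

Now for the height of the barrier to this step.

Each number in a solvent rests on single points at the gas-phase geometries, in electronic energy at B3LYP-D3(BJ)/def2-SVP, and is set against the gas phase; the barrier is counted from the minimum at the reactant end of the path; up to 0.5 kcal/mol counts as about the same.

For this rearrangement the calculation finds a barrier of 17.4 kcal/mol in the gas phase.

In acetonitrile the conductor-like model lowers the barrier by 0.8 kcal/mol and SMD lowers it by 1.0 kcal/mol.

In toluene the conductor-like model lowers the barrier by 0.4 kcal/mol and SMD lowers it by 0.6 kcal/mol: the first counts as about the same as in the gas phase.

Between the two solvents in the conductor-like model the barrier differs by 0.4 kcal/mol, which counts as about the same.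

By charge is meant the IAO charge.

The labelled atoms as drawn are C1, C2, C4, C6, C7 and S8: at them C7-C4 forms, S8-C6 breaks, C1-S8 and C6-C2 rise to double bonds, and C7-C1 and C2-C4 drop to single bonds.

The labelled atoms bear 0.13 e less charge, whatever its sign, at the transition state than at the reactant end of the path.

Take 100 steps computed alike whose labelled atoms bear over 0.10 e less charge, signs aside, at the transition state: acetonitrile in the conductor-like model lowers the barrier in 31 of them, leaves it about the same in 36 and raises it in 33; this step is among the 31 with the lower barrier; in SMD acetonitrile lowers this step's barrier.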